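Before any number, what do the drawings themselves settle? The first molecule, `C/[N:9]=[N+:3](\C)[N-:2]c1c(F)c(F)c(F)c(F)c1F`, is a chain of three nitrogens. N9 carries a methyl group and is drawn with a double bond to N3. N3 carries the second methyl group and the formal positive charge. N2 carries the formal negative charge and the pentafluorophenyl ring. The partner, `FC(F)(F)[C:1]#[CH:5]`, is an alkyne with two unlike ends: C1 carries the trifluoromethyl group and C5 carries a hydrogen. Both ends of the chain and both ends of the alkyne differ, and this is what opens a fork.

What has to be known at the outset is how the ends can pair, and there are two ways. On path 1, N9-C5 forms and N2-C1 forms, as in `C/[N:9]=[N+:3](\C)[N-:2]c1c(F)c(F)c(F)c(F)c1F.FC(F)(F)[C:1]#[CH:5]>>C[N:9]1[N:3](C)[N:2](c2c(F)c(F)c(F)c(F)c2F)[C:1](C(F)(F)F)=[CH:5]1`, and the product is `C[N:9]1[CH:5]=[C:1](C(F)(F)F)[N:2](c2c(F)c(F)c(F)c(F)c2F)[N:3]1C`. There the carbon with the trifluoromethyl group is bonded to the nitrogen with the fluorinated ring. On path 2, N9-C1 forms and N2-C5 forms, as in `C/[N:9]=[N+:3](\C)[N-:2]c1c(F)c(F)c(F)c(F)c1F.FC(F)(F)[C:1]#[CH:5]>>C[N:9]1[N:3](C)[N:2](c2c(F)c(F)c(F)c(F)c2F)[CH:5]=[C:1]1C(F)(F)F`, and the product is `C[N:9]1[C:1](C(F)(F)F)=[CH:5][N:2](c2c(F)c(F)c(F)c(F)c2F)[N:3]1C`. There the same carbon is bonded to a nitrogen with a methyl group. In both products N9, N3, N2, C1 and C5 make up a five-membered ring. In both, N9-N3 drops to a single bond and C1-C5 drops to a double bond. The formal charges of the chain are gone from both drawn products.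

The drawings stop there, and the open questions are easy to list. How far apart are the reacting atoms at each transition state? How much of the new bonding exists at that point? How high is each barrier? What separates the two transition states?

Begin with path 1, where the reacting atoms form a ring of five atoms at the saddle point, as they do on path 2. The optimised structure has 1.95 Å for N9-C5 and 2.54 Å for N2-C1 at the transition state of path 1. Distances are one measure and bond order is a second. For the second, by bond order is meant the Wiberg bond order in the IAO basis, at B3LYP-D3(BJ)/def2-SVP. Which of the two new bonds has come further on this path? At the transition state of path 1, N2-C1 is less advanced than N9-C5. And how far have the pair come on average? On average the two forming bonds stand at 28% of their change in bond order at the transition state of path 1.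

Path 2 now faces the same examination. Its saddle point has 2.08 Å for N9-C1 and 2.19 Å for N2-C5 at the transition state of path 2. What do the bond orders report there? On average the two forming bonds stand at 32% of their change in bond order.

A geometry is one thing and a height is another. Both paths begin from the same two molecules, and the terms of the comparison have to be fixed before any height is named: the level is ωB97M-V/def2-TZVP//B3LYP-D3(BJ)/def2-SVP in the gas phase and the energies are given in electronic energy, unless something else is named; a barrier is counted from the separated molecules. How high, then, is each barrier? From path 1 to path 2 the barrier in electronic energy above the separated molecules at ωB97M-V/def2-TZVP//B3LYP-D3(BJ)/def2-SVP in the gas phase goes down by 3.5 kcal/mol, from 15.3 kcal/mol to 11.8 kcal/mol. On that count, path 2 is favoured over path 1, of the paths computed.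

What sets the two transition states apart? One thing to test is how evenly each pair of new bonds forms. The synchronicity at the transition state of path 2, 0.91, is larger than that at the transition state of path 1, 0.65. Is there also a contrast in the amount of bond change reached? The mean share of their change in bond order that the two forming bonds have made at the transition state of path 1, 28%, and that at the transition state of path 2, 32%, are about the same. Where do the two saddle points stand along their paths? The transition state is early in both paths.

The two products remain to be examined, since their rings differ in where the trifluoromethyl group stands. How do they compare in energy? The reaction energy in electronic energy between the separate, relaxed molecules of the two sides at ωB97M-V/def2-TZVP//B3LYP-D3(BJ)/def2-SVP in the gas phase on path 2, -57.3 kcal/mol, is higher than that on path 1, -58.8 kcal/mol.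

One last check concerns the level used for the geometries. What barriers does that level give by itself? The barrier in electronic energy above the separated molecules at B3LYP-D3(BJ)/def2-SVP in the gas phase on path 2, 5.1 kcal/mol, is lower than that on path 1, 8.4 kcal/mol.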